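Read from its structures, the step `C[C:1]1(C)[C:2](=O)[CH:4]=[C:5]1C(F)F>>C[C:1](C)=[C:5](C(F)F)[CH:4]=[C:2]=O` has two methyl groups on C1, a carbonyl oxygen on C2, one hydrogen on C4 and a difluoromethyl group on C5. The reactant is a cyclobutenone: a four-membered carbocycle that holds a ketone and one carbon-carbon double bond. C1 is a quaternary carbon, bonded to both methyl groups and to its ring neighbours C2 and C5. C2, the carbonyl carbon, has C1 on one side and C4 on the other, and C5, joined to C4 by the ring double bond, links C4 back to C1. The product is an open chain, a vinylketene, with no ring left.

Going through the two drawings atom by atom gives the changes. The ring holds three single bonds, and of these C2-C1 breaks. C2 keeps its oxygen and its link to C4, and C2-C4 rises to a double bond, so C2 becomes the central carbon of a ketene. C1 keeps both methyl groups and its link to C5, and C5-C1 rises to a double bond, so C1 becomes one end of a tetrasubstituted alkene. C4-C5 drops to a single bond and then links the alkene to the ketene. One bond therefore breaks, no new bond between atoms appears, and three others change their order. The neighbour counts say the same: C1 goes from four neighbours to three, C2 goes from three to two, and C4 and C5 keep three each. The difluoromethyl group stays on C5, the hydrogen stays on C4, and the carbon-fluorine bonds are drawn alike on both sides. The two structures are isomers, and neither carries a formal charge.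

No structure was relaxed in a solvent: each number there rests on single points at the gas-phase geometries and is set against the gas phase; energies are electronic, at B3LYP-D3(BJ)/def2-SVP, the barrier counted from the minimum at the reactant end of the path; 0.5 kcal/mol or less counts as about the same. In the calculation, the ring opening has a barrier of 28.3 kcal/mol in the gas phase. In the conductor-like model acetonitrile raises the barrier by 1.1 kcal/mol and toluene raises it by 0.6 kcal/mol. In SMD acetonitrile raises the barrier by 1.4 kcal/mol and toluene raises it by 0.9 kcal/mol. Which of the two continuum models is used, the conductor-like one or SMD, moves the barrier by no more than 0.5 kcal/mol for either solvent. Charges are IAO charges. The labelled atoms are the ring carbons of the reactant as drawn, C1 with the methyl groups, C2 of the carbonyl, C4 with its hydrogen and C5 with the difluoromethyl group, and at them C2-C1 breaks, C2-C4 and C5-C1 each rise to a double bond, and C4-C5 drops to a single bond. At the transition state the labelled atoms bear 0.11 e more charge, signs aside, than at the reactant end of the path. Of every 100 steps computed alike whose labelled atoms bear over 0.10 e more charge, signs aside, at the transition state, acetonitrile in the conductor-like model lowers the barrier in 64, leaves it about the same in 20 and raises it in 16: this step is one of the 16 with the higher barrier; in SMD acetonitrile raises this step's barrier.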